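Here is the step we will work through today: `CC(=O)O[C:8]([CH:2]=[CH2:3])=[CH2:4].FC(F)[CH:1]=[O:5]>>CC(=O)O[C:8]1=[CH:2][CH2:3][O:5][C@H:1](C(F)F)[CH2:4]1`. The forecaster thought the ester group on C8 would place electron density at the end carbon C4. The forecaster reasoned that the difluoromethyl group would make the carbonyl carbon C1 strongly electrophilic.

The step drawn here, read from left to right, is a hetero-Diels-Alder reaction of a diene with a heterodienophile. Partner A is `[CH2:3]=[CH:2][C:8](=[CH2:4])OC(C)=O`, which bears C2, C3, C4 and C8, and partner B is `[O:5]=[CH:1]C(F)F`, which bears C1 and O5.

What can you read off the drawing without any help? C4 is a methylene end bonded by a double bond to C8, and C3 is a methylene end bonded by a double bond to C2. In partner B, C1 carries the difluoromethyl group and is doubly bonded to O5. C4 joins C1 and C3 joins O5, so C4-C1 and C3-O5 form and a ring of six atoms closes. Follow that ring round the product: C8, C2, C3, O5, C1, C4, and back to C8. C8-C2 rises to a double bond, and C2-C3, C4-C8 and C1-O5 drop to single bonds. The ester group stays on C8, and the difluoromethyl group stays on C1.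

Now put yourself in the forecaster's place. What should the two new bonds look like at the transition state? The forecaster argued that they would be unequal. It reasoned that the nucleophilic C4 and the electrophilic C1 would make the carbon-carbon bond the leading one. The forecaster expected O5 to be the less reactive end of partner B. It also expected C3 to be the less activated end of partner A. From this the forecaster expected C4-C1 to be partly formed at the transition state and C3-O5 to be clearly longer. How high should the barrier be, and where should the transition state sit along the path? The forecaster judged both from the pairing of an electron-enriched diene with an electron-poor aldehyde. It concluded that this match would make the transition state early.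

Now leave the structures and turn to the calculation. What does the climb cost? One convention comes first: unless the sentence names something else, read every energy as enthalpy at ωB97M-V/def2-TZVP on geometries from B3LYP-D3(BJ)/def2-SVP in the gas phase and every barrier as measured from the separated molecules. The path computed for this step runs through the exo saddle point, though the endo one is lower in energy. To reach the saddle point each partner has to distort, and the electronic distortion energy of partner B at B3LYP-D3(BJ)/def2-SVP in the gas phase, 14.1 kcal/mol, is smaller than that of partner A, 24.7 kcal/mol. Set against that cost is an electronic interaction energy of -27.7 kcal/mol between the two distorted partners at the transition state at B3LYP-D3(BJ)/def2-SVP in the gas phase. And the barrier itself? The barrier in enthalpy above the separated molecules in the gas phase, always with the saddle point and the minima on both sides as optimised at B3LYP-D3(BJ)/def2-SVP, comes to 12.1 kcal/mol at B3LYP-D3(BJ)/def2-SVP, 18.0 kcal/mol at M06-2X/def2-TZVP, 15.7 kcal/mol at ωB97X-D/def2-SVP, 19.9 kcal/mol at ωB97X-D/def2-TZVP and 18.2 kcal/mol at ωB97M-V/def2-TZVP. The blind forecast of 17.0 kcal/mol for the barrier in enthalpy above the separated molecules at ωB97M-V/def2-TZVP//B3LYP-D3(BJ)/def2-SVP in the gas phase was 1.2 kcal/mol too low, which counts as a hit. For the step as a whole, the calculation arrives at a reaction energy of -31.9 kcal/mol in enthalpy between the separate, relaxed molecules of the two sides at ωB97M-V/def2-TZVP//B3LYP-D3(BJ)/def2-SVP in the gas phase.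

Now to the geometry of the saddle point. Where does the new carbon-carbon bond stand? The optimised structure has a C4-C1 distance of 2.05 Å at the transition state. The forecast of 2.05 Å for C4-C1 was exactly right, which counts as a hit. And the carbon-oxygen bond? The same structure has a C3-O5 distance of 2.09 Å. The forecast of 2.45 Å for C3-O5 was 0.36 Å too long.

Which frontier orbitals lie closest across the two partners? The gap from the HOMO of partner A to the LUMO of partner B at B3LYP-D3(BJ)/def2-SVP, 4.6 eV, is smaller than the gap from the HOMO of partner B to the LUMO of partner A at B3LYP-D3(BJ)/def2-SVP, 6.7 eV. One more convention comes in here, for the electrons: charges are IAO charges and bond orders are Wiberg bond orders in the IAO basis, at B3LYP-D3(BJ)/def2-SVP. How much charge has crossed at the saddle point? Partner A has given up 0.24 e of charge at the transition state. What about the bonds that change order? The saddle point shows a bond order of 1.35 for C8-C2 at the transition state and a bond order of 1.47 for C1-O5. How far have the two new bonds come? C4-C1 has made 46% of its change in bond order, and C3-O5 has made 33% of its change in bond order. The two forming bonds have made 39% of their change in bond order on average. The blind forecast that the transition state would be early holds: the transition state is early.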